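The groups on the reacting atoms can be read from the drawing: `C[C:7](=[S:2])[O:3][c:8]1cccc(-c2ccc(Cl)cc2)c1>>C[C:7]([S:2][c:8]1cccc(-c2ccc(Cl)cc2)c1)=[O:3]`. As drawn, from left to right, this step is a 1,3 shift of an aryl group from oxygen to sulfur in O-aryl thiono compounds. On the left stands an ester of thioacetic acid. Its central carbon, C7, carries a methyl group, a double bond to the sulfur S2 and a single bond to the oxygen O3. The oxygen O3 has one further neighbour, C8, a carbon of a benzene ring. Both ring positions next to C8 bear hydrogen. The only substituent on that ring stands meta to C8: a second benzene ring, joined to it by a single bond and carrying chlorine para to that link. The sulfur S2 is terminal in the reactant, bonded to C7 alone, and O3 and C7 stand between it and C8. The atoms S2, C7, O3 and C8 form an open chain as drawn. At C8, the C8-O3 bond breaks and the C8-S2 bond forms. Between the heteroatoms and C7, O3-C7 rises to a double bond and C7-S2 drops to a single bond. What is new in the product, a thioester, is the link from S2 to the ring: S2 now bears C7 and C8, and O3 bears C7 alone. In this class one molecule passes through the saddle point; level, geometries and harmonic frequencies: B3LYP-D3(BJ)/def2-SVP; an ideal gas, 298.15 K, 1 atm; barriers count from the reactant at its lowest located minimum. A free energy of activation holds more than the electronic barrier: the changes in zero-point energy and thermal enthalpy, and the entropy change times minus the temperature. This step's barrier: 41.9 kcal/mol in electronic energy, 40.2 kcal/mol in free energy; the correction is -1.7 kcal/mol. The median of the corrections over 253 counted steps of this class is -1.1 kcal/mol; between -1.8 kcal/mol and -0.4 kcal/mol lie four of five; the step told here lies inside that range. Once 1.1 kcal/mol was taken off, the electronic barrier came within the margin, 0.7 kcal/mol, of the barrier in free energy in at least four of five counted steps; estimate a further step likewise. Here: 40.8 kcal/mol with the median correction, 40.2 kcal/mol by the calculation: 0.6 kcal/mol apart, inside the margin.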